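Look at the drawing: `Br/[CH:9]=[CH:7]/[CH:6]=[CH2:3].O=C1C=C(Br)C(=O)[CH:4]=[CH:2]1>>O=C1C=C(Br)C(=O)[C@@H:4]2[C@H:9](Br)[CH:7]=[CH:6][CH2:3][C@H:2]12`. What sits on the reacting atoms? On the open chain, C9 carries a bromine and C3 is a bare methylene end, with C7 and C6 as the two inner carbons between them. In the six-membered ring, C2 and C4 are the two carbons of the ring double bond that has no substituent, and each of them is bonded to a carbonyl carbon. The ring's own bromine stands on the carbon next to the carbonyl carbon at C4. The carbonyl carbon at C2 has a ring carbon with only hydrogen beside it.

Which bonds must change? Two bonds form, C3-C2 and C9-C4. C2-C4, C3-C6 and C7-C9 each drop to a single bond, and C6-C7 rises to a double bond. As drawn, from left to right, this step is a Diels-Alder reaction.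

The saddle point and the minima on both sides were optimised at B3LYP-D3(BJ)/def2-SVP. At that saddle point the reacting atoms form a ring of six atoms, and its shape is endo. How high is the barrier? What does that number become at other levels, as single points on these geometries? And what becomes of the reaction energy?

Barriers are counted from the separated molecules; unless something else is named they are given in electronic energy, in the gas phase, at B3LYP-D3(BJ)/def2-SVP. What does the geometry's own level say about the climb? The calculation finds a 6.0 kcal/mol barrier in electronic energy above the separated molecules at B3LYP-D3(BJ)/def2-SVP in the gas phase. Over the whole step you have a -44.2 kcal/mol reaction energy in electronic energy between the separate, relaxed molecules of the two sides at B3LYP-D3(BJ)/def2-SVP in the gas phase.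

Now take the next two levels as a pair, one basis set after the other. For the climb you read a 9.7 kcal/mol barrier in electronic energy above the separated molecules at M06-2X/6-31G(d)//B3LYP-D3(BJ)/def2-SVP in the gas phase. Over the whole step there is a -47.5 kcal/mol reaction energy in electronic energy between the separate, relaxed molecules of the two sides at M06-2X/6-31G(d)//B3LYP-D3(BJ)/def2-SVP in the gas phase. And the shift? With B3LYP-D3(BJ)/def2-SVP as the reference, M06-2X/6-31G(d)//B3LYP-D3(BJ)/def2-SVP gives a barrier, counted from the separated molecules, that is 3.7 kcal/mol higher, in electronic energy in the gas phase.

On to the second basis set of the pair. Here you read a 12.8 kcal/mol barrier in electronic energy above the separated molecules at M06-2X/def2-TZVP//B3LYP-D3(BJ)/def2-SVP in the gas phase. Beside it stands a -41.5 kcal/mol reaction energy in electronic energy between the separate, relaxed molecules of the two sides at M06-2X/def2-TZVP//B3LYP-D3(BJ)/def2-SVP in the gas phase. How large is the shift this time? With B3LYP-D3(BJ)/def2-SVP as the reference, M06-2X/def2-TZVP//B3LYP-D3(BJ)/def2-SVP gives a barrier, counted from the separated molecules, that is 6.8 kcal/mol higher, in electronic energy in the gas phase.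

Now a further level on these geometries: you get a 10.9 kcal/mol barrier in electronic energy above the separated molecules at ωB97X-D/def2-SVP//B3LYP-D3(BJ)/def2-SVP in the gas phase. For the reaction, the calculation has a -50.7 kcal/mol reaction energy in electronic energy between the separate, relaxed molecules of the two sides at ωB97X-D/def2-SVP//B3LYP-D3(BJ)/def2-SVP in the gas phase. And its shift? With B3LYP-D3(BJ)/def2-SVP as the reference, ωB97X-D/def2-SVP//B3LYP-D3(BJ)/def2-SVP gives a barrier, counted from the separated molecules, that is 4.9 kcal/mol higher, in electronic energy in the gas phase.

One level remains. For the climb it has a 7.0 kcal/mol barrier in electronic energy above the separated molecules at PBE0-D3(BJ)/def2-TZVP//B3LYP-D3(BJ)/def2-SVP in the gas phase. The step as a whole carries a -46.2 kcal/mol reaction energy in electronic energy between the separate, relaxed molecules of the two sides at PBE0-D3(BJ)/def2-TZVP//B3LYP-D3(BJ)/def2-SVP in the gas phase.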